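What is the barrier of this step, and how does the number depend on its starting point, the level of theory and the medium?

The reaction as drawn is `C/[N:4]=[N+:2](\C)[N-:8]c1ccccc1.FC(F)(F)[C:3]#[CH:9]>>C[N:4]1[N:2](C)[N:8](c2ccccc2)[CH:9]=[C:3]1C(F)(F)F`. N4 carries a methyl group, N2 carries a methyl group and the formal positive charge, and N8 carries a phenyl group and the formal negative charge. On the alkyne, C3 bears the trifluoromethyl group and C9 bears a hydrogen. The new bonds are N4-C3 and N8-C9. The product holds a ring of five atoms.

As drawn, from left to right, this step is a 1,3-dipolar cycloaddition of an azimine to an alkyne.

From the structures one would expect the phenyl group on N8 to spread the negative charge and to raise the barrier. The trifluoromethyl group should lower the empty orbital of the alkyne and speed the step. The forecaster reasoned that a nitrogen-rich dipole should add to an alkyne fast. The forecaster argued that the step would trade a carbon-carbon pi bond and the charge separation of the dipole for two new nitrogen-carbon sigma bonds. It expected energy to be released by this exchange. The forecaster pictured the new nitrogen-nitrogen single bonds as repelling through their lone pairs, which would hold the release back.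

The level is ωB97M-V/def2-TZVP//B3LYP-D3(BJ)/def2-SVP in the gas phase and the energies are given in electronic energy, unless something else is named; a barrier is counted from the separated molecules. The calculation finds a barrier in electronic energy above the separated molecules at ωB97M-V/def2-TZVP//B3LYP-D3(BJ)/def2-SVP in the gas phase that comes to 10.4 kcal/mol. As to the height of the climb, the blind forecast of 12.0 kcal/mol for the barrier in electronic energy above the separated molecules at ωB97M-V/def2-TZVP//B3LYP-D3(BJ)/def2-SVP in the gas phase lies 1.6 kcal/mol over the calculated value and counts as a hit.

A second starting point is the complex of the two partners, and from there the same saddle point has a barrier in electronic energy above the complex of the two partners at ωB97M-V/def2-TZVP//B3LYP-D3(BJ)/def2-SVP in the gas phase that comes to 17.0 kcal/mol. Counted from the complex of the two partners the barrier in electronic energy at B3LYP-D3(BJ)/def2-SVP in the gas phase is 9.1 kcal/mol higher than counted from the separated molecules. Keep basis-set superposition in mind: with a double-zeta basis, partners that sit close use each other's basis functions, so the complex and the saddle point both come out a few kcal/mol too low relative to the separated molecules.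

The next thing to vary is the level of theory. With the saddle point and the minima on both sides kept as optimised at B3LYP-D3(BJ)/def2-SVP, the barrier in electronic energy above the separated molecules in the gas phase comes to 6.7 kcal/mol at B3LYP-D3(BJ)/def2-SVP, 5.8 kcal/mol at B3LYP-D3(BJ)/6-31G(d), 7.0 kcal/mol at M06-2X/6-31G(d), 11.5 kcal/mol at M06-2X/def2-TZVP and 10.4 kcal/mol at ωB97M-V/def2-TZVP. Each of these can be set against the level of the geometry. In electronic energy in the gas phase, the change from B3LYP-D3(BJ)/def2-SVP to B3LYP-D3(BJ)/6-31G(d)//B3LYP-D3(BJ)/def2-SVP moves the barrier, counted from the separated molecules, by 0.9 kcal/mol, which counts as about the same. In electronic energy in the gas phase, the change from B3LYP-D3(BJ)/def2-SVP to M06-2X/6-31G(d)//B3LYP-D3(BJ)/def2-SVP moves the barrier, counted from the separated molecules, by 0.3 kcal/mol, which counts as about the same. One further shift stands beside these: in electronic energy in the gas phase, the change from B3LYP-D3(BJ)/def2-SVP to M06-2X/def2-TZVP//B3LYP-D3(BJ)/def2-SVP raises the barrier, counted from the separated molecules, by 4.8 kcal/mol.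

Last comes the medium. Going from the gas phase to a conductor-like polarizable continuum model of toluene at B3LYP-D3(BJ)/def2-SVP, in electronic energy, raises the barrier, counted from the separated molecules, by 1.5 kcal/mol. Going from the gas phase to the SMD (solvation model based on density) continuum model of toluene at B3LYP-D3(BJ)/def2-SVP, in electronic energy, moves the barrier, counted from the separated molecules, by 0.7 kcal/mol, which counts as about the same. Going from the gas phase to a conductor-like polarizable continuum model of acetonitrile at B3LYP-D3(BJ)/def2-SVP, in electronic energy, raises the barrier, counted from the separated molecules, by 2.7 kcal/mol. Going from the gas phase to the SMD (solvation model based on density) continuum model of acetonitrile at B3LYP-D3(BJ)/def2-SVP, in electronic energy, raises the barrier, counted from the separated molecules, by 1.9 kcal/mol.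

The step leads to the ring. The step has a reaction energy of -64.0 kcal/mol in electronic energy between the separate, relaxed molecules of the two sides at ωB97M-V/def2-TZVP//B3LYP-D3(BJ)/def2-SVP in the gas phase. The blind forecast of -38.0 kcal/mol for the reaction energy in electronic energy between the separate, relaxed molecules of the two sides at ωB97M-V/def2-TZVP//B3LYP-D3(BJ)/def2-SVP in the gas phase lies 26.0 kcal/mol over the calculated value. The path has a reaction energy of -49.7 kcal/mol in electronic energy between the minima at the two ends of the path at ωB97M-V/def2-TZVP//B3LYP-D3(BJ)/def2-SVP in the gas phase. The path also has a reaction energy of -47.2 kcal/mol in electronic energy between the minima at the two ends of the path at B3LYP-D3(BJ)/def2-SVP in the gas phase.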